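The bonds to be made and broken can be read from the labels of the reaction as drawn: `CC(=O)[N-:3]/[N+:7](C)=[N:6]/C.CO/[CH:1]=[CH:8]/C>>CO[C@@H:1]1[N:6](C)[N:7](C)[N:3](C(C)=O)[C@H:8]1C`. As drawn, from left to right, this step is a 1,3-dipolar cycloaddition of an azimine to an alkene. Two new bonds are needed, N6-C1 and N3-C8, and each joins a nitrogen of the azimine to a carbon of the alkene. N6-N7 drops to a single bond, and C1-C8 drops to a single bond; the atoms of each pair stay joined.

The azimine is an open chain of three nitrogens, N3, N7 and N6. N3 is a terminal nitrogen with a formal negative charge, and it carries an acetyl group. N7 is the central nitrogen with a formal positive charge, and it carries a methyl group; it is linked to N3 by a single bond and to N6 by a double bond. N6, the other terminal nitrogen, carries a methyl group and no formal charge. The alkene is an enol ether: C1 carries a methoxy group and one hydrogen, C8 carries a methyl group and one hydrogen, and the methoxy and methyl groups are drawn trans across the double bond.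

The product is a neutral five-membered ring of three nitrogens and two carbons, with no formal charge on N3 or N7. C1 now bears the methoxy group and N6, C8 bears the methyl group and N3, and both carbons are drawn as stereocentres.

On geometries from B3LYP-D3(BJ)/def2-SVP throughout: electronic energies in the gas phase, with barriers from the separated molecules. This step's barrier reads 7.1 kcal/mol at B3LYP-D3(BJ)/def2-SVP and 13.3 kcal/mol at B3LYP-D3(BJ)/def2-TZVP, a move by +6.2 kcal/mol. The 162 steps of its class computed alike show +6.4 kcal/mol in the median for that change, eight of ten between +4.5 kcal/mol and +7.8 kcal/mol: this step lies inside that span. The barrier at B3LYP-D3(BJ)/def2-SVP with the class's median added came within 1.9 kcal/mol of the barrier at B3LYP-D3(BJ)/def2-TZVP in eight of ten or more of these steps: allow for as much on a next step of the class. For this step too the sum came within the allowance: 13.5 kcal/mol, 0.2 kcal/mol from its barrier at B3LYP-D3(BJ)/def2-TZVP; taken as it is, the barrier at B3LYP-D3(BJ)/def2-SVP misses that at B3LYP-D3(BJ)/def2-TZVP by 6.2 kcal/mol; this step is one of the 162 steps counted.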